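`CCC[N:2](C)C.C[CH2:1][Cl:6]`

Notes for later, starting from the drawing. N2 is a tertiary amine nitrogen: it carries two methyl groups and a propyl group, and no hydrogen. C1 is a methylene carbon bonded to a methyl group and to Cl6, so it is a primary carbon. Neither N2 nor C1 sits in a ring. The step as drawn: `CCC[N:2](C)C.C[CH2:1][Cl:6]>>CCC[N+:2](C)(C)[CH2:1]C.[Cl-:6]`. As drawn, from left to right, this step is a Menshutkin reaction (an amine with an alkyl halide). Two bonds are at stake: N2-C1 forms and C1-Cl6 breaks. On the right N2 holds four carbons and a formal plus charge, and Cl6 stands alone as chloride. Both reactants are neutral as drawn, so the step creates two opposite formal charges.

The forecaster pictured a single transition state with N2 coming in opposite Cl6. It reasoned that the bond changes would merge into one smooth event. The forecaster expected that transition state to be central. It argued that C1-Cl6 would change before N2-C1 because charge transfer to chlorine should begin before the new bond is substantially formed. The forecaster judged that chloride should be a moderate leaving group and that the polar medium should ease the separation of charge. It guessed a barrier height from those two points.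

Now for the calculation. What follows is electronic energy at B3LYP-D3(BJ)/ma-def2-SVP (with p functions on hydrogen) in a conductor-like polarizable continuum model of acetonitrile wherever nothing else is named, with each barrier counted from the complex of the two partners; the geometries were optimised in that medium too. Charges are IAO charges and bond orders are Wiberg bond orders in the IAO basis. Take C1 and its two neighbours N2 and Cl6: at 2% of the stretch of the path in which the bonds change the electronic energy at B3LYP-D3(BJ)/ma-def2-SVP (with p functions on hydrogen) in a conductor-like polarizable continuum model of acetonitrile is 3.1 kcal/mol above the complex of the two partners, with N2-C1 at 2.68 Å (bond order 0.04), C1-Cl6 at 1.94 Å (0.86).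

Where does the transition state lie? The transition state lies at 37% of the stretch of the path in which the bonds change. The blind forecast that the transition state would be central does not hold: judged by how far the bond changes have come, the transition state is early.

How high is the climb to it? The calculation puts it at a 9.5 kcal/mol barrier in electronic energy above the complex of the two partners at B3LYP-D3(BJ)/ma-def2-SVP (with p functions on hydrogen) in a conductor-like polarizable continuum model of acetonitrile. Beside that stands a 16.1 kcal/mol barrier in electronic energy above the complex of the two partners at ωB97M-V/def2-TZVP//B3LYP-D3(BJ)/ma-def2-SVP (with p functions on hydrogen) in a conductor-like polarizable continuum model of acetonitrile. On the height, the blind forecast of 23.0 kcal/mol for the barrier in electronic energy above the complex of the two partners at B3LYP-D3(BJ)/ma-def2-SVP (with p functions on hydrogen) in a conductor-like polarizable continuum model of acetonitrile lies 13.5 kcal/mol over the calculated value.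

As for the sequence of the two bonds, the blind forecast that C1-Cl6 would change before N2-C1 along the path has the numbers leaning in its favour: the bond orders put C1-Cl6 ahead, though the lead is not wide enough on every measure for a firm call. The forecast that the path would run in one stage holds: the path has a single stage.

Next, the same three atoms N2, C1 and Cl6: at 74% of the stretch of the path in which the bonds change the electronic energy at B3LYP-D3(BJ)/ma-def2-SVP (with p functions on hydrogen) in a conductor-like polarizable continuum model of acetonitrile is 0.8 kcal/mol below the complex of the two partners, with N2-C1 at 1.94 Å (bond order 0.65), C1-Cl6 at 2.65 Å (0.13). The point at 74% of that stretch is not the path's end: its energy stands 28.0 kcal/mol above the minimum at the product end of the path. The calculation gives a reaction energy in electronic energy between the minima at the two ends of the path at B3LYP-D3(BJ)/ma-def2-SVP (with p functions on hydrogen) in a conductor-like polarizable continuum model of acetonitrile that comes to -28.8 kcal/mol.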